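`Clc1cccc([N+:9](=[CH2:5])[CH-:7]/[CH:10]=[CH:2]\[CH3:4])c1`

Which bonds change in the step drawn here, and what is each molecule on its two sides? In the reactant, C4 is a methyl carbon on C2, and C5 is a methylene carbon double-bonded to N9; N9 bears the formal positive charge and also carries a meta-chlorophenyl ring and C7, which bears the formal negative charge. The reaction as drawn is `Clc1cccc([N+:9](=[CH2:5])[CH-:7]/[CH:10]=[CH:2]\[CH3:4])c1>>Clc1cccc([N:9]([CH3:5])/[CH:7]=[CH:10]\[CH:2]=[CH2:4])c1`. The step drawn here, read from left to right, is a [1,6] shift of hydrogen from a methyl group, cis to the dipole on the far carbon of the vinyl group, to the methylene end of a vinyl azomethine ylide, giving an N-methyl-1-aminodiene. The reactant `[CH2:5]=[N+:9]([CH-:7]/[CH:10]=[CH:2]\[CH3:4])c1cccc(Cl)c1` is an ylide, neutral overall, with a chain of four carbons on N9 running C7, C10, C2, C4 and a double bond drawn between C10 and C2. The product `[CH2:4]=[CH:2]/[CH:10]=[CH:7]\[N:9]([CH3:5])c1cccc(Cl)c1` is a neutral amine: N9 bears a methyl group made from C5, the aryl ring and a diene chain that ends in the methylene C4. The new bond is H4-C5 and the bond gone is H4-C4: H4 passes from C4 to C5. C4-C2 rises to a double bond, C10-C7 rises to a double bond, C2-C10 drops to a single bond and N9-C5 drops to a single bond. C5 ends with three hydrogens, C4 with two, and the formal charges on N9 and C7 are gone. The comparison is of electronic energies in the gas phase; a reaction energy is the difference between the reactant and the product, each at its lowest located minimum; the geometries come from B3LYP-D3(BJ)/def2-SVP and stay the same at both levels. This step's reaction energy is -29.4 kcal/mol at M06-2X/def2-TZVP and -30.4 kcal/mol at ωB97M-V/def2-TZVP; that is a shift of -1.0 kcal/mol. For this class (127 counted steps), shifts run from -2.6 kcal/mol to -1.0 kcal/mol in eight cases of ten, with a median of -1.7 kcal/mol; among those counted, this step lies at the upper end of that span. For a further step of this class, take 1.7 kcal/mol off the value at M06-2X/def2-TZVP, and the result estimates that step's reaction energy at ωB97M-V/def2-TZVP; 0.9 kcal/mol is the margin, that span's farthest reach from its median; it is the shift's spread that the margin measures: how near either level comes to the true value is another matter; a margin of more than half the median (0.9 kcal/mol on 1.7 kcal/mol) leaves the sign of the shift settled in eight cases of ten and its size open between -2.6 kcal/mol and -1.0 kcal/mol: what carries over is which way, not how far. For this step the rule yields -29.4 kcal/mol less 1.7 kcal/mol, that is -31.1 kcal/mol; the calculation at ωB97M-V/def2-TZVP has -30.4 kcal/mol; the two values lie 0.7 kcal/mol apart, inside the margin; taken over unchanged, the value at M06-2X/def2-TZVP would lie 1.0 kcal/mol from the one at ωB97M-V/def2-TZVP.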